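The question: how high is the barrier of the step `CC[N+:7](=[CH2:3])[O-:1].N#Cc1cccc([C:4]#[CH:8])c1>>CC[N:7]1[CH2:3][C:4](c2cccc(C#N)c2)=[CH:8][O:1]1`, and what does its transition state look like?

On seeing the structures, the forecaster reasoned that the cyano group on the arene would draw electron density from the triple bond. The step drawn here, read from left to right, is a 1,3-dipolar cycloaddition of a nitrone to an alkyne. Partner A is `[CH2:3]=[N+:7]([O-:1])CC`, which bears O1, C3 and N7, and partner B is `[CH:8]#[C:4]c1cccc(C#N)c1`, which bears C4 and C8.

In the drawing, N7 carries the ethyl group and the positive charge, with a double bond to C3 and a single bond to O1, which bears the negative charge. C4 carries the aryl ring with its cyano group, and C8 is the terminal carbon of the alkyne. Two bonds form, C3-C4 and O1-C8, and a ring of five atoms closes through N7, C3, C4, C8 and O1. C3-N7 drops to a single bond, and the C4-C8 triple bond becomes a double bond.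

The forecaster argued that the empty orbital of the alkyne should be larger at C8, and that negative charge developing at C4 should find support in the arene. It reasoned that O1-C8 should therefore be the shorter forming bond at the transition state, with C3-C4 at the aryl-bearing carbon the longer one. The forecaster assumed that the two lengths should differ only moderately. The forecaster expected the barrier to carry an extra cost at C4, since an aryl group next to the nitrone carbon should be the less favoured orientation for a terminal alkyne. The forecaster reasoned that the ring would be only partly formed and the triple bond not yet much distorted, so the transition state should be central.

The nature of the path is the first point to settle. The path runs in one stage, and the saddle point on it has a single imaginary frequency of 419i cm-1.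

The height of that saddle point comes next, and a convention goes with it. The level is ωB97M-V/def2-TZVP//B3LYP-D3(BJ)/def2-SVP in the gas phase, the energies are given in electronic energy and a barrier is counted from the separated molecules, unless something else is named. On the geometries optimised at B3LYP-D3(BJ)/def2-SVP, the saddle point's and those of the minima on both sides, the barrier in electronic energy above the separated molecules in the gas phase comes to 8.2 kcal/mol at B3LYP-D3(BJ)/def2-SVP, 12.7 kcal/mol at B3LYP-D3(BJ)/def2-TZVP, 13.6 kcal/mol at ωB97X-D/6-311+G(d,p), 14.8 kcal/mol at ωB97X-D/def2-TZVP and 13.1 kcal/mol at ωB97M-V/def2-TZVP. The blind forecast of 17.5 kcal/mol for the barrier in electronic energy above the separated molecules at ωB97M-V/def2-TZVP//B3LYP-D3(BJ)/def2-SVP in the gas phase was 4.4 kcal/mol too high.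

Between the separated molecules and the closed ring, the calculation arrives at a -50.2 kcal/mol reaction energy between the separate, relaxed molecules of the two sides, in electronic energy at ωB97M-V/def2-TZVP//B3LYP-D3(BJ)/def2-SVP in the gas phase. To reach the saddle-point geometry, each molecule must be deformed. The electronic distortion energy of partner A at B3LYP-D3(BJ)/def2-SVP in the gas phase, 11.5 kcal/mol, and that of partner B, 11.3 kcal/mol, are about the same. Set against this cost stands an electronic interaction energy of -14.5 kcal/mol between the two distorted partners at the transition state at B3LYP-D3(BJ)/def2-SVP in the gas phase.

Now the two forming bonds, one at a time. The optimised saddle point has C3-C4 at 2.27 Å at the transition state. The forecast of 2.28 Å for C3-C4 was 0.01 Å too long, which counts as a hit. The other new contact comes in with O1-C8 at 1.96 Å. The forecast of 2.15 Å for O1-C8 was 0.19 Å too long. For scale, the path ends with C3-C4 at 1.51 Å at the product end of the path and O1-C8 at 1.34 Å. The motion across the saddle point involves both contacts: of the stretching of the two forming bonds in the imaginary mode, C3-C4 makes up 59%, and of the stretching of the two forming bonds in the imaginary mode, O1-C8 makes up 41%.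

How far have the bonds come at this point? By bond order is meant the Wiberg bond order in the IAO basis, by charge the IAO charge, at B3LYP-D3(BJ)/def2-SVP. The two new bonds reach a C3-C4 bond order of 0.30 at the transition state and an O1-C8 bond order of 0.40. The bonds of the original skeleton stand at a C3-N7 bond order of 1.43, a C4-C8 bond order of 2.41 and an N7-O1 bond order of 1.20. In terms of progress, C3-C4 has covered 30% of the way to its product bond order, and O1-C8 has covered 35% of the way to its product bond order. On average the two forming bonds stand at 32% of their change in bond order, with a synchronicity of 0.92 at the transition state. The blind forecast that the transition state would be central does not hold: the transition state is early.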